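In `C/[N:9]=[CH:2]/C(O)O.C[CH:1]=O>>C[N:9]([C:1](C)=O)[CH2:2]C(O)O` these are the bonds you have to make and break: C2-H1 forms, N9-C1 forms, C1-H1 breaks, and C2-N9 drops to a single bond. This step is classed by the bonds that change in it: a carbon-hydrogen bond forms, a carbon-nitrogen bond forms, a carbon-hydrogen bond breaks and a carbon-nitrogen double bond becomes a single bond; the other members are steps that start from two molecules, taken from a public data set and computed anew, that share this pattern. The sorting looks at the changing bonds and at which of them share an atom, at nothing beyond in the molecules; the members hold up to 9 non-hydrogen atoms. Now, what are you looking at? The first molecule, `C/[N:9]=[CH:2]/C(O)O`, is an imine. Its nitrogen N9 carries a methyl group and is doubly bound to C2, and C2 carries one hydrogen and a carbon that holds two hydroxyl groups. The second molecule, `C[CH:1]=O`, is acetaldehyde. Its carbonyl carbon C1 carries a methyl group, a doubly bound oxygen and H1, the only hydrogen on that carbon. Both molecules are neutral as drawn, and so is the product. Where do the reacting atoms stand at the saddle point? There C1, H1, C2 and N9 form a ring of four atoms. And what is new in `C[C:1](=O)[N:9](C)[CH2:2]C(O)O`? It is an amide: N9 now bears an acetyl group through C1, beside its methyl group and C2. C1 has no hydrogen left. C2 has become a methylene carbon, with the former H1 as its second hydrogen. On geometries from B3LYP-D3(BJ)/def2-SVP throughout: electronic energies in the gas phase, with barriers from the separated molecules. From B3LYP-D3(BJ)/def2-SVP to ωB97M-V/def2-TZVP this step's barrier goes from 44.2 kcal/mol to 50.9 kcal/mol: by +6.7 kcal/mol. Its class, 32 steps computed alike, has a median of +4.4 kcal/mol for that change, with eight of ten from +3.1 kcal/mol to +6.6 kcal/mol: this step lies over the upper end of that span. What carries over to a next step computed alike is the barrier at B3LYP-D3(BJ)/def2-SVP plus the class's median, with an allowance of 2.2 kcal/mol, as an estimate of the barrier at ωB97M-V/def2-TZVP: of the steps counted, eight of ten or more bear that out. Taken as it is, this step's barrier at B3LYP-D3(BJ)/def2-SVP misses the one at ωB97M-V/def2-TZVP by 6.7 kcal/mol; with the median added the sum reads 48.6 kcal/mol and misses by 2.3 kcal/mol: outside the allowance. This step is one of the 32 steps counted.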